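First thought, as the forecaster pictured it: an alkynyl group would shift from nitrogen to carbon across a three-atom unit, in one go. The forecaster reasoned that the migrating carbon would sit between both termini at the saddle point, partly bonded to each. It reasoned that a linear alkynyl carbon should have trouble finding an orbital that overlaps with both termini at once, and that the four-membered arrangement should add to the cost. The forecaster thought the amino group next to the migration site would help somewhat by pushing electron density toward the receiving carbon, and that the two methyl groups there would make that carbon a reasonable acceptor. The forecaster judged that none of this would remove the basic difficulty, so it expected the barrier to be high. For the geometry, the forecaster expected a central transition state. It expected the old nitrogen-carbon bond to be stretched well beyond its value in the reactant and the new carbon-carbon bond to be still long, so that breaking and making would be about equally advanced.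

Now my own reading of the drawn structures, to keep the labels straight. The reactant is `C#[C:8][NH:2][C:6](N)=[C:5](C)C` and the product is `[H]/[N:2]=[C:6](/N)[C:5](C)(C)[C:8]#C`. In the reactant C8 is the alkyne carbon attached to N2, N2 carries one hydrogen and is attached to C6, and C6 carries the amino group and is double-bonded to C5, which has the two methyl groups. Between reactant and product N2-C8 breaks and C5-C8 forms. C6-C5 drops to a single bond, and N2-C6 rises to a double bond. In the product C5 has four carbon neighbours, among them the alkynyl group. The reacting atoms N2, C6, C5 and C8 make up a ring of four atoms at the transition state.

Geometry of that ring comes next. The calculation gives N2-C8 at 1.43 Å and C5-C8 at 1.92 Å at the transition state. A note on definitions before the bond orders: bond orders are Wiberg bond orders in the IAO basis and charges are IAO charges, at B3LYP-D3(BJ)/def2-SVP on the data set's geometries. For the two bonds that form and break, the calculation gives an N2-C8 bond order of 0.98 at the transition state and a C5-C8 bond order of 0.49. For the two bonds of the backbone it gives a C6-C5 bond order of 1.15 and an N2-C6 bond order of 1.32. On how far each has come: N2-C8 has made 17% of its change in bond order, and C5-C8 has made 47% of its change in bond order. Comparing the two in that one picture: C5-C8 is further along than N2-C8 at the transition state. Breaking and making are thus less evenly advanced than the forecaster expected. Averaged: on average the two forming and breaking bonds stand at 32% of their change in bond order at the transition state. The charges in the ring, as the calculation has them, are a charge of 0.02 e on C8, a charge of -0.08 e on C5 and a charge of -0.27 e on N2.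

Then the energies, with the convention noted once: energies are given in electronic energy at B3LYP-D3/TZVP in the gas phase, unless something else is named, and a barrier is counted from the reactant as the data set optimised it on its own. Bond orders and charges are ours, at B3LYP-D3(BJ)/def2-SVP on the geometries of the RGD1 data set; the energies are that set's own, at B3LYP-D3/TZVP; the set assigned the saddle point to this reaction with a trained classifier, and it reports no path followed from it at a DFT level. The data set lists this step in the opposite direction: the side told here as the reactant is the one that it lists as the product, and the barrier told here is counted from the data set's own energies of the saddle point and of that side. For the shift from N2 to C5 the calculation gives a barrier in electronic energy at B3LYP-D3/TZVP in the gas phase (above the reactant as the data set optimised it on its own) that comes to 54.6 kcal/mol. Between the two sides it gives a reaction energy of -15.6 kcal/mol in electronic energy at B3LYP-D3/TZVP in the gas phase (between the molecules of the two sides, each as the data set optimised it on its own). For the way back it gives a reverse barrier of 70.2 kcal/mol in electronic energy at B3LYP-D3/TZVP in the gas phase (above the product as the data set optimised it on its own).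

Verdicts, item by item, for my calibration notes. On the barrier: the blind forecast of 47.0 kcal/mol for the barrier in electronic energy at B3LYP-D3/TZVP in the gas phase (above the reactant as the data set optimised it on its own) came out 7.6 kcal/mol too low. On the position of the saddle point: the blind forecast that the transition state would be central does not hold: this is an early transition state. On the breaking bond: the blind forecast of 1.90 Å for N2-C8 at the transition state came out 0.47 Å too long. On the forming bond: the forecast of 2.10 Å for C5-C8 came out 0.18 Å too long.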